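Methyl member: `O=[C:8]=[CH:9]Br.C[CH:1]=[O:5]>>C[C@H:1]1[C@@H:9](Br)[C:8](=O)[O:5]1`

Cyclopropyl member: `O=[C:8]=[CH:9]Br.C1CC1[CH:1]=[O:5]>>O=[C:8]1[C@@H:9](Br)[C@@H:1](C2CC2)[O:5]1`

The pair shown is made of two reactions of a single class: each time, from left to right as drawn, a [2+2] cycloaddition of a ketene with a carbonyl compound to a beta-lactone.

One group gets swapped: the methyl member has a methyl group on C1, and the cyclopropyl member has a cyclopropyl group there. On the left-hand side of each reaction stand two separate molecules. One is the ketene `O=[C:8]=[CH:9]Br`, with bromine on C9 and oxygen on C8. The other is an aldehyde with its carbonyl at C1 and O5: `C[CH:1]=[O:5]` in the methyl member, `[O:5]=[CH:1]C1CC1` in the cyclopropyl member. On the right-hand side stands a single molecule, the beta-lactone, `C[C@@H:1]1[O:5][C:8](=O)[C@@H:9]1Br` for the methyl member and `O=[C:8]1[O:5][C@H:1](C2CC2)[C@@H:9]1Br` for the cyclopropyl member, built around a four-membered ring. Two bonds of that ring are new in both members: C9-C1 and C8-O5. C9-C8 drops to a single bond, and C1-O5 drops to a single bond. The swapped group sits directly on C1 on each side: on the aldehyde carbon at left, on a ring carbon at right.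

Neither the kind of energy nor the medium changes: each number is an electronic reaction energy in the gas phase; structures are not part of the comparison: reactants and products are those optimised at B3LYP-D3(BJ)/def2-SVP for both levels; lower means further towards the negative; at 1.0 kcal/mol or less apart, two reaction energies are too close to call; right-hand side less left-hand side, taken between the separate, relaxed molecules of the two sides: that is either member's reaction energy.

The methyl member's reaction energy at M06-2X/def2-TZVP amounts to -35.5 kcal/mol, the cyclopropyl member's to -32.5 kcal/mol: a difference of 3.0 kcal/mol, and the methyl member lies lower.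

At ωB97M-V/def2-TZVP the reaction energy of the methyl member is -36.5 kcal/mol and that of the cyclopropyl member -34.0 kcal/mol; the difference comes to 2.5 kcal/mol, and the lower value belongs to the methyl member.

The difference, the cyclopropyl member's reaction energy less the methyl member's, is itself a reaction energy: that of a formal exchange, the cyclopropyl member's reaction run forwards and the methyl member's run backwards.

The methyl member's reaction energy shifts by -1.0 kcal/mol between M06-2X/def2-TZVP and ωB97M-V/def2-TZVP; the cyclopropyl member's shifts by -1.5 kcal/mol: the difference goes from +3.0 kcal/mol to +2.5 kcal/mol, a change of 0.5 kcal/mol.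

For this class the count runs over 461 pairs, which draw on 357 reactions: the median sizes are 1.6 kcal/mol for the shift of a reaction energy and 0.3 kcal/mol for the change of a difference; in eight pairs out of ten the change stays at 0.5 kcal/mol or less; ranking is possible at M06-2X/def2-TZVP for 388 pairs: at ωB97M-V/def2-TZVP the ranking comes out the same in 384, opposite in none, too close to call in 4; the pairs counted for the class include this pair.

If a pair is a new one of this class, carry the difference at M06-2X/def2-TZVP over unchanged; eight times out of ten the difference at ωB97M-V/def2-TZVP lies within 0.5 kcal/mol of that; the ranking is kept in 384 of 388 ranked pairs; single reaction energies are shifted at least twice as much, 1.6 kcal/mol against 0.3 kcal/mol in the median; the 0.5 kcal/mol reflects how the differences scatter, not how accurate either level is.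

For this pair the rule is off by 0.5 kcal/mol, a miss within the 0.5 kcal/mol that covers eight pairs in ten; at M06-2X/def2-TZVP as at ωB97M-V/def2-TZVP, the lower reaction energy belongs to the methyl member.

How often such an estimate holds was counted on some computed cases of the class; for further cases it may hold less often.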